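`Clc1ccc([C:2]([CH:3]=[C:6]=[O:9])=[O:10])cc1.C[C:4]#[CH:8]`

A phenyl ring with chlorine in the para position sits on C2, the carbonyl carbon that carries O10. Next to C2 stands C3, a carbon with one hydrogen, and C3 is doubly bonded to C6, the central carbon of a ketene whose oxygen is O9. In the second molecule, propyne, a methyl group sits on C4 and a hydrogen on C8, the two carbons of the triple bond. The step as drawn is `Clc1ccc([C:2]([CH:3]=[C:6]=[O:9])=[O:10])cc1.C[C:4]#[CH:8]>>C[c:4]1[o:10][c:2](-c2ccc(Cl)cc2)[cH:3][c:6](=[O:9])[cH:8]1`. The step drawn here, read from left to right, is a [4+2] cycloaddition of an alpha-oxoketene with an alkyne to a 4H-pyran-4-one. The bonds O10-C4 and C6-C8 form. The product has a six-membered ring that holds one oxygen.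

The forecaster reasoned that the cumulated oxygen and the aryl ketone would make C6 strongly electrophilic. C8 was expected to be the more nucleophilic end of propyne because the methyl group on C4 should push electron density toward it. From these structures C6-C8 should build up first and O10-C4 should lag. The forecaster argued that O10-C4 would become favorable only once charge had collected at C4. It pictured a stretch of vinyl-cation-like character at C4 and enolate-like character at O10 before the ring closed. The path would then run in two stages. The transition state should lie in a central position. The forecaster reasoned that losing the alkyne triple bond and the aryl conjugation would cost energy at the transition state, and that the electrophilic C6 would keep this cost in check, but it was mistaken to count the aryl conjugation as lost, since the aryl ring stays conjugated through C2.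

Unless something else is named, an energy here is an electronic energy at B3LYP-D3(BJ)/def2-SVP in the gas phase, and a barrier is counted from the complex of the two partners. By bond order is meant the Wiberg bond order in the IAO basis, by charge the IAO charge. Two pairs of atoms deserve attention along the path, O10 with C4 and C6 with C8. At 2% of the stretch of the path in which the bonds change the electronic energy at B3LYP-D3(BJ)/def2-SVP in the gas phase is 11.3 kcal/mol above the complex of the two partners, with O10-C4 at 2.55 Å (bond order 0.02), C6-C8 at 2.43 Å (0.09).

Where on the way does the transition state lie? The transition state comes at 31% of the stretch of the path in which the bonds change. The blind forecast that the transition state would be central does not hold: judged by how far the bond changes have come at the transition state, 24% on average (under 40% early, over 60% late), the transition state is early; the per cent of the stretch says where it lies on the way, which is another measure.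

How high does the transition state stand? The calculation gives a barrier of 23.5 kcal/mol in electronic energy above the complex of the two partners at ωB97M-V/def2-TZVP//B3LYP-D3(BJ)/def2-SVP in the gas phase. Beside it stands a barrier of 17.5 kcal/mol in electronic energy above the complex of the two partners at B3LYP-D3(BJ)/def2-SVP in the gas phase. The blind forecast of 25.0 kcal/mol for the barrier in electronic energy above the complex of the two partners at B3LYP-D3(BJ)/def2-SVP in the gas phase was 7.5 kcal/mol too high.

Do O10-C4 and C6-C8 change together or one after the other? The blind forecast that C6-C8 would change before O10-C4 along the path holds: along the path O10-C4 lags behind C6-C8. C6-C8 reaches half of its change at 39% of the stretch of the path in which the bonds change, and O10-C4 reaches half of its change at 64% of that stretch. For the shape of the path, the blind forecast that the path would run in two stages does not hold: along the path the bonds change in one stage.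

For O10-C4 and C6-C8 once more, at 97% of the stretch of the path in which the bonds change the electronic energy at B3LYP-D3(BJ)/def2-SVP in the gas phase is 37.4 kcal/mol below the complex of the two partners, with O10-C4 at 1.51 Å (bond order 0.95), C6-C8 at 1.49 Å (1.03). The point at 97% of that stretch is not the path's end: its energy stands 20.6 kcal/mol above the minimum at the product end of the path. The whole step has a reaction energy of -58.0 kcal/mol in electronic energy between the minima at the two ends of the path at B3LYP-D3(BJ)/def2-SVP in the gas phase.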